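Read the groups off the drawing: `[CH2:6]=[S+:2][O-:1].C[C:4]#[C:9]c1cccc([N+](=O)[O-])c1>>C[C:4]1=[C:9](c2cccc([N+](=O)[O-])c2)[O:1][S:2][CH2:6]1`. As drawn, from left to right, this step is a 1,3-dipolar cycloaddition of a sulfine (a thiocarbonyl oxide) to an alkyne. On the left stand two molecules. The sulfine `[CH2:6]=[S+:2][O-:1]` is a chain of three heavy atoms: a methylene end at C6, the sulfur S2 in the middle with the formal positive charge, and the oxygen O1 at the far end with the formal negative charge. C6 carries two hydrogens, and neither S2 nor O1 carries a substituent. The alkyne `C[C:4]#[C:9]c1cccc([N+](=O)[O-])c1` has two different ends. C4 carries a methyl group. C9 carries a benzene ring, and that ring has a nitro group in the meta position relative to the ring carbon joined to C9. On the right stands one molecule, `C[C:4]1=[C:9](c2cccc([N+](=O)[O-])c2)[O:1][S:2][CH2:6]1`, a neutral five-membered ring holding one oxygen, one sulfur and three carbons. Two bonds form, and each joins one end of the sulfine to one end of the alkyne. The new bond C6-C4 ties the methylene carbon to the methyl-bearing alkyne carbon. The new bond O1-C9 ties the oxygen to the aryl-bearing alkyne carbon. C6-S2, drawn double in the sulfine, drops to a single bond. C4-C9, drawn triple in the alkyne, is drawn double in the ring. The formal charges on S2 and O1 are gone from the drawing on the right. The two reaction energies told here are taken between the separate, relaxed molecules of the two sides, as the product side's energy less the reactant side's; geometries, harmonic frequencies and energies are all computed at B3LYP-D3(BJ)/def2-SVP in the gas phase; the class is one in which two molecules become one. The electronic reaction energy of this step, -61.8 kcal/mol, becomes -57.2 kcal/mol with zero-point energy: the correction amounts to +4.6 kcal/mol. The correction is a change in zero-point energy, the energy that every vibration keeps even at absolute zero: one molecule made from two has more vibrations than the two had together. Over 22,029 computed steps of every class in which two molecules become one (up to 28 non-hydrogen atoms), the median correction is +4.5 kcal/mol, four in five from +3.4 kcal/mol to +5.6 kcal/mol; so a step of no known class is estimated by its electronic reaction energy plus 4.5 kcal/mol, with 1.1 kcal/mol as the margin. That margin comes from the classes counted, most of them cycloadditions, and holds less often outside them. For the 679 steps counted in this class alone the correction has a median of +4.3 kcal/mol and spans +3.8 kcal/mol to +4.8 kcal/mol in four cases of five; this step's own correction lies inside that range. The class's rule gives a further step's reaction energy with zero-point energy as its electronic reaction energy plus 4.3 kcal/mol, give or take 0.5 kcal/mol, that range's farthest reach from its median; the two margins come from how far the corrections scatter; the error of the level itself is in neither. Here the rule by the count of molecules yields -57.3 kcal/mol and the calculation -57.2 kcal/mol: a gap of 0.1 kcal/mol, inside that rule's margin of 1.1 kcal/mol. By the class's median, -61.8 kcal/mol plus 4.3 kcal/mol, the estimate for this step is -57.5 kcal/mol: a gap of 0.3 kcal/mol to the computed -57.2 kcal/mol, inside the class's margin of 0.5 kcal/mol; of the two the rule by the count of molecules lands nearer. A basis as small as def2-SVP describes oxidised sulfur poorly. On the same geometries the more reliable ωB97M-V/def2-TZVP gives this step an electronic reaction energy of -49.6 kcal/mol.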